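Which bonds have to be made and broken in `[H]/N=[C:2](C)\[CH:5]=[C:4](\N)[O:9]C>>[H]/N=[C:2](/C)[O:9]C.N[C:4]#[CH:5]`, and what margin does the barrier of this step leave for a further step of its class? A class here gathers steps in which the same bonds change; in this step a carbon-oxygen bond forms, a carbon-carbon bond breaks, a carbon-oxygen bond breaks and a carbon-carbon double bond becomes a triple bond; its fellow members are steps that start from one molecule, from a public data set, recomputed here. Of a structure only the changing bonds, and which of them have an atom in common, decide on membership; 10 non-hydrogen atoms is the largest member's size.

C2-O9 has to be made, C2-C5 and C4-O9 have to be broken, and C4-C5, drawn as a double bond in the reactant, rises to a triple bond. The reactant is one open chain with no ring and no formal charge. C2 carries a methyl group and a double bond to an imine nitrogen, and that nitrogen bears one hydrogen. A single bond joins C2 to C5, a carbon with one hydrogen, and a double bond joins C5 to C4. C4 carries an amino group and the oxygen O9 of a methoxy group. Each of C2 and C4 therefore bears a nitrogen, and both nitrogen atoms stand outside the four reacting atoms. In the reactant, C2, C5, C4 and O9 are linked in that order as a chain, with C2 and O9 at its two ends. At the saddle point, these reacting atoms form a ring of four atoms. The step gives two molecules, each free of charge. The imidate `[H]/N=[C:2](/C)[O:9]C` has C2-O9 as its new bond, and C2 now bears the methoxy oxygen. The alkyne `[CH:5]#[C:4]N` has a new triple bond between C4 and C5, and C4 now bears the amino group as its one substituent.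

In this class one molecule passes through the saddle point; level, geometries and harmonic frequencies: B3LYP-D3(BJ)/def2-SVP; an ideal gas, 298.15 K, 1 atm; barriers count from the minimum at the reactant end of the path. A free energy of activation holds more than the electronic barrier: the changes in zero-point energy and thermal enthalpy, and the entropy change times minus the temperature. In free energy the barrier of this step reads 81.6 kcal/mol, in electronic energy 84.8 kcal/mol: they differ by the correction, -3.2 kcal/mol. -3.0 kcal/mol is the median correction over 78 of the class's steps, and -4.5 kcal/mol to -2.0 kcal/mol holds four in five of them; the step told here lies inside that range. With only the electronic barrier of a further step in hand: take off 3.0 kcal/mol, keep 1.5 kcal/mol as margin; at least four of five counted steps lay inside. The rule's answer for this step is 81.8 kcal/mol, the calculated barrier 81.6 kcal/mol; they part by 0.2 kcal/mol: inside the margin.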